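`C[C:4]1=[CH:9][C@H:6](c2ccc(C(F)(F)F)cc2)[O:3]1`

Read off the drawing, a methyl group sits on C4, one hydrogen on C9, and on C6 a hydrogen plus a benzene ring carrying a trifluoromethyl group para to C6. The reaction as drawn is `C[C:4]1=[CH:9][C@H:6](c2ccc(C(F)(F)F)cc2)[O:3]1>>C[C:4](/[CH:9]=[CH:6]/c1ccc(C(F)(F)F)cc1)=[O:3]`. As drawn, from left to right, this step is a four-electron ring opening of a 2H-oxete.

The starting material is a four-membered ring made of O3, C4, C9 and C6. O3 is the ring oxygen, bonded to C4 on one side and to C6 on the other, and C4 and C9 share the double bond of the ring. C6 is a stereocentre, drawn with a defined configuration. The product is an open-chain methyl ketone, with the carbonyl carbon C4 joined to C9 and C9 joined to C6. O3-C6 breaks, and that opens the ring. O3-C4 rises to a double bond, the carbonyl of the ketone. C4-C9 drops to a single bond. C9-C6 rises to a double bond, drawn trans, with the acetyl group on C9 and the benzene ring on C6 across it. The stereocentre at C6 is gone in the product.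

Every barrier is taken from the reactant at its lowest located minimum; all barriers rest on electronic energies from B3LYP-D3(BJ)/def2-SVP; the geometries are those optimised in the gas phase, and a solvent model enters by single-point energies on them. The barrier of this step is 18.7 kcal/mol in the gas phase, 17.3 kcal/mol in a conductor-like polarizable continuum model of acetonitrile: the change of medium shifts the barrier by -1.4 kcal/mol. Looking at all 318 counted steps of this class, the shifts centre on a median of -1.7 kcal/mol, with eight of ten inside -2.4 kcal/mol to -0.8 kcal/mol; this step is one of the counted; it lies within that span. As for a further step of this class, to get the barrier in the conductor-like model of acetonitrile, take 1.7 kcal/mol off the one in the gas phase; the margin on that is 0.9 kcal/mol, the farthest that the span runs from its median; what the margin covers is the shift's spread among the counted steps, not a model's error; at 0.9 kcal/mol the margin is over half of the median's 1.7 kcal/mol: the rule says which way the barrier shifts rather than how far. Worked through for this step, 18.7 kcal/mol less 1.7 kcal/mol equals 17.0 kcal/mol, while the conductor-like model of acetonitrile gives 17.3 kcal/mol; the gap, 0.3 kcal/mol, lies inside the margin; the barrier in the gas phase, left as it is, lies 1.4 kcal/mol from the value computed in the conductor-like model of acetonitrile.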